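`C[C:2]1(C)[CH2:5][C:7](=O)[CH2:3]1`

Of the bonds C2-C3, C5-C7, C2-C5 and C3-C7, which have to be made and which broken in `C[C:2]1(C)[CH2:5][C:7](=O)[CH2:3]1>>C[C:2](C)=[CH2:5].O=[C:7]=[CH2:3]`, and how high is the barrier of this step? Sorted by what happens to the bonds, this step stands with steps that start from one molecule, from two public data sets, recomputed at one level, in which likewise two carbon-carbon bonds break and two carbon-carbon single bonds become double bonds. For the class it counts which bonds change and which of them share an atom, nothing else in the molecule; no member has more than 10 non-hydrogen atoms.

The reactant `C[C:2]1(C)[CH2:5][C:7](=O)[CH2:3]1` is a cyclobutanone, a ring of four carbon atoms joined by single bonds: C2 is bonded to C3 and C5, and C7 is bonded to C3 and C5. C2 carries two methyl groups and bears no hydrogen. C3 and C5 are methylene carbons, each with two hydrogens. C7 is the carbonyl carbon, with its oxygen attached by a double bond. The step starts from this one molecule and ends in two. C2-C3 breaks and C5-C7 breaks; these two ring bonds share no atom. No pair of atoms becomes newly bonded. At the saddle point the reacting atoms C2, C3, C5 and C7 form a ring of four atoms. C2-C5 rises to a double bond, which gives isobutene `[CH2:5]=[C:2](C)C`, where C2 bears the two methyl groups and C5 is a terminal methylene group. C3-C7 rises to a double bond, which gives ketene `[CH2:3]=[C:7]=O`, where C7 bears double bonds to both C3 and oxygen and C3 is a terminal methylene group.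

In this class one molecule passes through the saddle point; its barriers here are measured from the minimum at the reactant end of the path, at B3LYP-D3(BJ)/def2-SVP, on that level's own geometries and harmonic frequencies, the gas ideal at 1 atm, 298.15 K. The Gibbs free energy of activation is the electronic barrier plus the changes in zero-point energy and thermal enthalpy, plus the entropy term, which is minus the temperature times the change in entropy. In electronic energy the barrier is 43.9 kcal/mol, in free energy 42.0 kcal/mol: this step's correction comes to -1.9 kcal/mol. In the 63 steps counted for this class the median correction is -3.3 kcal/mol, four in five from -5.0 kcal/mol to -1.7 kcal/mol; this step's correction lies inside that range. With only the electronic barrier of a further step in hand: take off 3.3 kcal/mol, keep 1.7 kcal/mol as margin; at least four of five counted steps lay inside. The rule's answer for this step is 40.6 kcal/mol, the calculated barrier 42.0 kcal/mol; they part by 1.4 kcal/mol: inside the margin.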